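Which groups sit on or next to the reacting atoms of `C/[N+:9]([CH2-:7])=[CH:5]\[C:8](C)=O.CC[C:3]#[C:4]C>>CC[C:3]1=[C:4](C)[C@@H:5]([C:8](C)=O)[N:9](C)[CH2:7]1`?

The step drawn here, read from left to right, is a 1,3-dipolar cycloaddition of an azomethine ylide to an alkyne.

In the ylide, C7 is a methylene end with the negative formal charge, bonded to N9, which has the positive formal charge and a methyl group. N9 is doubly bonded to C5, and C5 bears one hydrogen and an acetyl group, attached through its carbonyl carbon C8. In the alkyne, C3 bears an ethyl group and C4 a methyl group.

Which bonds change between these atoms? Two bonds form: C5-C4 joins one ylide end to the methyl-bearing alkyne carbon, and C7-C3 joins the other to the ethyl-bearing one. C4-C3, a triple bond in the alkyne, is a double bond in the product.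

What is new in the product? It holds a new five-membered ring of C3, C4, C5, N9 and C7, with no formal charges. C5 is a stereocentre, bonded to C4, N9, the acetyl group and hydrogen. N9 now has three single bonds, and C7 is a ring methylene.

Barriers from the separated molecules, in electronic energy, in the gas phase, on geometries optimised at B3LYP-D3(BJ)/def2-SVP.

From B3LYP-D3(BJ)/def2-SVP to ωB97M-V/def2-TZVP this step's barrier goes from 4.1 kcal/mol to 7.5 kcal/mol: by +3.4 kcal/mol.

The 209 steps of its class computed alike show +2.8 kcal/mol in the median for that change, eight of ten between +1.9 kcal/mol and +3.7 kcal/mol: this step lies inside that span.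

For a next step computed alike expect the barrier at ωB97M-V/def2-TZVP within 0.9 kcal/mol of its barrier at B3LYP-D3(BJ)/def2-SVP plus the class's median: no fewer than eight of ten counted steps lay within the allowance.

Left as they are, this step's two barriers are 3.4 kcal/mol apart; with the median added the sum reads 6.9 kcal/mol and misses by 0.6 kcal/mol: within the allowance.

This step is not among the 209 steps counted.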